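Question: for the fragmentation `C=[C:3]([NH:5][CH:9]=O)[CH2:6]O>>O=[CH:9][CH2:6]O.C=[C:3]=[NH:5]`, what would one forecast from the structures alone for the barrier, for the two changing carbon-carbon distances and for the position of the transition state, and what does the calculation give?

The forecaster pictured a transfer of a carbon group around a small ring of reacting atoms. It reasoned that a four-centre shift of an alkyl group would be orbitally unfavourable and therefore costly. The forecaster thought that the groups present would do little to help. The hydroxyl group was expected to offer only slight support to the migrating carbon. The forecaster argued that the conjugation of the enamine part would have to be given up and that the delocalisation of the amide would have to be destroyed before any new bond could pay for it. The forecaster judged the products to be less stable than the reactant, so it expected a late transition state. It pictured the breaking carbon-carbon bond as largely gone there, and it expected the forming one to be substantially advanced. Both carbon-carbon distances were expected to lie in the same narrow range, with the breaking one guessed the longer of the two.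

Now the structures as drawn. The reactant is `C=[C:3]([NH:5][CH:9]=O)[CH2:6]O`. In it C3 carries a terminal methylene group, the nitrogen N5 and the hydroxymethyl carbon C6, and N5 carries the formyl carbon C9. The products are `O=[CH:9][CH2:6]O` and `C=[C:3]=[NH:5]`. Between the two pictures C6-C9 forms, C6-C3 breaks and N5-C9 breaks. The four atoms C3, N5, C9 and C6 make up the ring of the transition state.

The geometry comes next. The saddle point shows C6-C9 at 1.96 Å and C6-C3 at 2.32 Å and N5-C9 at 1.59 Å at the transition state. On the two carbon-carbon distances: C6-C3 at the transition state, 2.32 Å, is longer than C6-C9, 1.96 Å.

How far has each bond changed there? A word on the quantities used: the charges are IAO charges and the bond orders are of Wiberg's kind, in the IAO basis, at B3LYP-D3(BJ)/def2-SVP on the data set's geometries. The calculation gives C6-C9 with a bond order of 0.50 at the transition state, C6-C3 with a bond order of 0.24 and N5-C9 with a bond order of 0.71. The fourth side of the ring appears as N5-C3 with a bond order of 1.44. Expressed as shares of change: C6-C9 stands at 50% of its change in bond order, C6-C3 stands at 76% of its change in bond order, and N5-C9 stands at 39% of its change in bond order. For the ring as a whole, on average the three forming and breaking bonds stand at 55% of their change in bond order. On the breaking carbon-carbon bond and the forming one: at the transition state, C6-C3 is further along than C6-C9. On the two breaking bonds: at the transition state, C6-C3 is further along than N5-C9. The calculation also gives a synchronicity of 0.81 at the transition state.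

The charges around the ring complete this picture. The calculation gives C6 with a charge of -0.15 e at the transition state and C3 with a charge of 0.25 e. Beside them stand N5 with a charge of -0.34 e and C9 with a charge of 0.26 e.

The remaining question is how high the saddle point lies. On the convention: what follows is electronic energy at B3LYP-D3/TZVP in the gas phase wherever nothing else is named, with each barrier counted from the reactant as the data set optimised it on its own. The energies are the RGD1 data set's own, at B3LYP-D3/TZVP; the set assigned the saddle point to this reaction with a trained classifier and reports no path followed from it at a DFT level; bond orders and charges are ours, at B3LYP-D3(BJ)/def2-SVP on the data set's geometries. For the forward direction the calculation gives a barrier in electronic energy at B3LYP-D3/TZVP in the gas phase (above the reactant as the data set optimised it on its own) that comes to 107.2 kcal/mol. Between the two sides it gives a reaction energy in electronic energy at B3LYP-D3/TZVP in the gas phase (between the molecules of the two sides, each as the data set optimised it on its own) that comes to 39.6 kcal/mol. For the back reaction it gives a reverse barrier in electronic energy at B3LYP-D3/TZVP in the gas phase (above the separate products, each as the data set optimised it on its own) that comes to 67.6 kcal/mol.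

The verdicts follow, item by item. On the forming bond: the blind forecast of 2.05 Å for C6-C9 at the transition state came out 0.09 Å too long, which counts as a hit. On the breaking carbon-carbon bond: the forecast of 2.15 Å for C6-C3 came out 0.17 Å too short. On the position of the saddle point: the blind forecast that the transition state would be late does not hold: the transition state is central. On the height: the blind forecast of 60.0 kcal/mol for the barrier in electronic energy at B3LYP-D3/TZVP in the gas phase (above the reactant as the data set optimised it on its own) came out 47.2 kcal/mol too low.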